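The cyanomethyl member: `C[CH2:8][OH:4].CC(C)(CC#N)[CH:6]=[O:7]>>C[CH:8]=[O:4].CC(C)(CC#N)[CH2:6][OH:7]`. The methoxymethyl member: `C[CH2:8][OH:4].COCC(C)(C)[CH:6]=[O:7]>>C[CH:8]=[O:4].COCC(C)(C)[CH2:6][OH:7]`. Each of the two reactions drawn here, read from left to right, is an uncatalysed transfer of two hydrogens from an alcohol to a carbonyl group.

What stays the same in both reactions is the alcohol, ethanol, `C[CH2:8][OH:4]`, and the core of the aldehyde it meets. In ethanol, C8 carries O4 and the hydrogen H8, and O4 carries H4. In the aldehyde, the carbonyl carbon C6 is double-bonded to O7 and joined to a quaternary carbon bearing two methyl groups. The bond changes are also shared: H8-C6 and H4-O7 form, while H8-C8 and O4-H4 break. C8-O4 rises to a double bond, and C6-O7 drops to a single bond. The one group that is changed is the third substituent on the quaternary carbon: a cyanomethyl group in the cyanomethyl member, `CC(C)([CH:6]=[O:7])CC#N`, and a methoxymethyl group in the methoxymethyl member, `COCC(C)(C)[CH:6]=[O:7]`. That quaternary carbon is bonded to C6, so the methylene carbon of the changed group lies two bonds from C6. No bond of the cyano group or the ether oxygen forms or breaks. Both reactions give acetaldehyde, `CC=O`, and each aldehyde becomes its primary alcohol: `CC(C)(CO)CC#N` in the cyanomethyl member and `COCC(C)(C)CO` in the methoxymethyl member.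

For either member a barrier is the height above the separated molecules; no structure is optimised anew in the solvent model: the geometries are the gas-phase ones; electronic energy and the level B3LYP-D3(BJ)/def2-SVP apply to every barrier here; which barrier is the lower is said only for gaps over 1.0 kcal/mol. In the gas phase one finds a barrier of 17.3 kcal/mol for the cyanomethyl member and of 16.0 kcal/mol for the methoxymethyl member; the gap is 1.3 kcal/mol, and the lower barrier is the methoxymethyl member's. For the cyanomethyl member the barrier in a conductor-like polarizable continuum model of toluene is 19.0 kcal/mol, for the methoxymethyl member it is 17.6 kcal/mol: the methoxymethyl member has the lower barrier, by 1.4 kcal/mol. With the change of medium the cyanomethyl member's barrier moves by +1.7 kcal/mol and the methoxymethyl member's by +1.6 kcal/mol; the gap, the methoxymethyl member's barrier less the cyanomethyl member's, goes from -1.3 kcal/mol to -1.4 kcal/mol: a move of 0.1 kcal/mol. For the 250 pairs counted in this class, which 226 reactions make up, barriers move by 1.4 kcal/mol in the median, gaps by 0.2 kcal/mol, each taken without its sign; in eight of ten pairs the gap moves by 0.5 kcal/mol at most; among the 136 pairs with a called gap in the gas phase the order is the same in the conductor-like model of toluene for 121, the other way round for none and too close to call for 15; the count takes in this pair too. If a further pair of this class is in question, the gap in the gas phase carries over to the conductor-like model of toluene as it is, within 0.5 kcal/mol in eight cases of ten; the barriers themselves move at least twice as far: 1.4 kcal/mol in the median against 0.2 kcal/mol; these numbers leave aside how near the continuum model comes to the truth. With 0.1 kcal/mol, the move of this pair's gap lies within the allowance of 0.5 kcal/mol; the methoxymethyl member has the lower barrier in the gas phase and in the conductor-like model of toluene alike: the order holds.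

How often such an estimate holds was counted on some computed cases of the class; for further cases it may hold less often.

B3LYP-D3(BJ)/def2-SVP puts the gas-phase barriers too low: on the same geometries ωB97M-V/def2-TZVP gives 26.2 kcal/mol for the cyanomethyl member and 25.0 kcal/mol for the methoxymethyl member.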